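The forecaster's first thought was that the sulfonyl group should draw electron density out of the azide. The step as drawn is `CS(=O)(=O)[N:3]=[N+:1]=[N-:7].CC(C)(C)[C:6]#[CH:9]>>CC(C)(C)[c:6]1[n:3](S(C)(=O)=O)[n:1][n:7][cH:9]1`. The step drawn here, read from left to right, is a 1,3-dipolar cycloaddition of an azide to an alkyne. Partner A is `CS(=O)(=O)[N:3]=[N+:1]=[N-:7]`, which bears N1, N3 and N7, and partner B is `[CH:9]#[C:6]C(C)(C)C`, which bears C6 and C9. In the azide, N3 carries the sulfonyl group and N7 stands at the free end of the chain, with N1 in the middle. In the alkyne, C6 carries the tert-butyl group and C9 carries the hydrogen. Two bonds form, N3-C6 and N7-C9, and a ring of five atoms closes in the product, with the sulfonyl group on N3 and the tert-butyl group on the neighbouring C6.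

The forecaster reasoned that the azide would therefore be electrophilic and that the main orbital interaction would run from the filled alkyne orbital to the empty azide orbital. It expected the empty orbital to be concentrated on N3 and the filled one on C9, but it was mistaken about the empty orbital, which in an azide is larger on the terminal nitrogen, here N7. From that mistaken premise, the forecaster concluded that the drawn pairing of N3 with C6 would be a poor electronic match. The tert-butyl and sulfonyl groups would also come toward the same edge of the forming ring. The forecaster argued that both factors should raise the barrier above the one for an azide and an alkyne free of them. The forecaster expected N7-C9 to be the shorter of the two bonds at the transition state, since it joins the two open, unsubstituted atoms. N7 should also carry a large coefficient in the filled azide orbital. N3-C6 should be the longer bond, with the tert-butyl and sulfonyl groups at its two ends. The forecaster reasoned that both lengths would stay above product bond lengths with the ring clearly closing. It concluded that the transition state would be central, roughly midway along the path.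

The path runs in one stage, and the saddle point has a single imaginary frequency of 345i cm-1. In the motion along that mode, N7-C9 makes up 80% of the stretching of the two forming bonds in the imaginary mode, and N3-C6 makes up 20% of the stretching of the two forming bonds in the imaginary mode. The optimised structure has N7-C9 at 2.04 Å at the transition state; the forecast of 2.15 Å for N7-C9 proved 0.11 Å too long, which counts as a hit. At the sulfonyl-bearing nitrogen, the same structure has N3-C6 at 2.39 Å; the forecast of 2.30 Å for N3-C6 proved 0.09 Å too short, which counts as a hit. The path ends with N7-C9 at 1.36 Å at the product end of the path and N3-C6 at 1.38 Å.

How far have the bonds come at the saddle point? Bond orders are Wiberg bond orders in the IAO basis and charges are IAO charges, at B3LYP-D3(BJ)/def2-SVP. The two forming bonds show an N3-C6 bond order of 0.19 at the transition state and an N7-C9 bond order of 0.36. The azide chain and the alkyne show an N3-N1 bond order of 1.39, an N1-N7 bond order of 2.10 and a C6-C9 bond order of 2.51. N3-C6 stands at 16% of its change in bond order, and N7-C9 stands at 27% of its change in bond order. Along the path N3-C6 lags behind N7-C9. This structure also has a synchronicity of 0.74 at the transition state. The two forming bonds have made 22% of their change in bond order on average at the transition state. The blind forecast that the transition state would be central does not hold: this is an early transition state.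

Energies come next. What follows is electronic energy at ωB97M-V/def2-TZVP on geometries from B3LYP-D3(BJ)/def2-SVP in the gas phase, with each barrier counted from the complex of the two partners, wherever nothing else is named. The full step comes with a reaction energy of -58.7 kcal/mol between the minima at the two ends of the path, in electronic energy at ωB97M-V/def2-TZVP//B3LYP-D3(BJ)/def2-SVP in the gas phase. The climb can be split into its parts, starting from a barrier that comes to 9.8 kcal/mol above the separated molecules, in electronic energy at B3LYP-D3(BJ)/def2-SVP in the gas phase. The 22.4 kcal/mol of electronic energy to distort partner A, the 8.8 kcal/mol of electronic energy to distort partner B and the electronic interaction energy of -21.4 kcal/mol between them add up to the barrier of 9.8 kcal/mol in electronic energy above the separated molecules at B3LYP-D3(BJ)/def2-SVP in the gas phase. The electronic distortion energy of partner B at B3LYP-D3(BJ)/def2-SVP in the gas phase, 8.8 kcal/mol, is smaller than that of partner A, 22.4 kcal/mol. For the climb from the complex, the calculation gives a barrier that comes to 22.7 kcal/mol above the complex of the two partners, in electronic energy at ωB97M-V/def2-TZVP//B3LYP-D3(BJ)/def2-SVP in the gas phase. The blind forecast of 24.0 kcal/mol for the barrier in electronic energy above the complex of the two partners at ωB97M-V/def2-TZVP//B3LYP-D3(BJ)/def2-SVP in the gas phase proved 1.3 kcal/mol too high, which counts as a hit.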